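Which bonds change when the two molecules of `C/[N:5]=[N+:8](\C)[N-:9]C(=O)C(F)(F)F.O=[N+]([O-])[CH:6]=[CH2:3]>>C[N:5]1[N:8](C)[N:9](C(=O)C(F)(F)F)[C@@H:6]([N+](=O)[O-])[CH2:3]1` combine, and what barrier does this step have?

One reactant is an open chain of three nitrogens, N5, N8 and N9. N5 carries a methyl group and is drawn with a double bond to N8. N8, the middle atom, carries the second methyl group and a formal positive charge. N9 carries a formal negative charge and a trifluoroacetyl group, attached through the carbonyl carbon, and that carbonyl carbon bears the trifluoromethyl group. N8-N9 is drawn as a single bond in reactant and product alike.

The other reactant is nitroethene, with a double bond between C3 and C6. C6 bears the nitro group and one hydrogen. C3 is a methylene end with two hydrogens and no other group. The nitro group is drawn with a positive nitrogen and a negative oxygen, and it stays on C6 throughout.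

The two ends of the nitrogen chain meet the two carbons. Two bonds form: N5-C3 forms at the methylene end, and N9-C6 forms at the carbon with the nitro group. N8 forms no bond to carbon. N5-N8 drops to a single bond, and C3-C6 drops to a single bond.

In the product a ring runs from N5 to C3, on to C6, N9 and N8, and back to N5. Each ring nitrogen now has three single bonds: N5 to its methyl group, N8 and C3; N8 to its methyl group, N5 and N9; N9 to the acyl carbon, N8 and C6. The formal charges of the chain are gone, and C6 is a stereocentre as drawn.

At the saddle point the reacting atoms form a ring of five atoms, and the transition state is endo.

Each number in a solvent rests on single points at the gas-phase geometries, in electronic energy at B3LYP-D3(BJ)/def2-SVP, and is set against the gas phase; the barrier is counted from the complex of the two partners; up to 0.5 kcal/mol counts as about the same.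

The calculation finds a barrier of 11.0 kcal/mol in the gas phase.

With the conductor-like model, acetonitrile lowers the barrier by 1.3 kcal/mol; toluene lowers it by 0.6 kcal/mol.

With SMD, acetonitrile lowers the barrier by 1.6 kcal/mol; toluene lowers it by 1.1 kcal/mol.

For each solvent the two continuum models, the conductor-like one and SMD, give barriers within 0.5 kcal/mol of each other.

The charges are IAO charges.

The labelled atoms are the three chain nitrogens N5, N8 and N9 and the two carbons C3 and C6, and at them N5-C3 and N9-C6 form and N5-N8 and C3-C6 each drop to a single bond.

The labelled atoms bear 0.25 e less charge, whatever its sign, at the transition state than at the reactant end of the path.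

In every 100 steps computed alike whose labelled atoms bear over 0.10 e less charge, signs aside, at the transition state, acetonitrile in the conductor-like model lowers the barrier in 31, raises it in 34 and leaves it about the same in 35: this step belongs to the 31 with the lower barrier; in SMD acetonitrile lowers this step's barrier.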